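The reaction `C[Se@@:6]([CH2:1][C:4](c1ccc(F)cc1)=[CH2:9])=[O:7]>>C[Se:6][O:7][CH2:9][C:4](c1ccc(F)cc1)=[CH2:1]` makes C9-O7 and breaks C1-Se6. The starting molecule is a selenoxide. Its selenium atom, Se6, has three neighbours: a methyl group, the oxygen O7, drawn with a double bond to Se6, and the methylene carbon C1. Se6 is drawn as a stereocentre. C1 carries two hydrogens and is joined to C4, the middle carbon of the allyl part. C4 bears a para-fluorophenyl group and is drawn with a double bond to C9, a terminal methylene carbon with two hydrogens of its own. Neither end of the allyl part bears any other group. At the saddle point, the atoms Se6, O7, C9, C4 and C1 form a ring of five atoms. In the same step, C9-C4 drops to a single bond, C4-C1 rises to a double bond and Se6-O7 drops to a single bond. What is new in the product is an open chain in which O7 links Se6 to C9: Se6 now has two neighbours, the methyl group and O7, and C1 is the terminal methylene carbon of the new double bond.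

The numbers of 33 reactions of our own computing, each, as drawn, a [2,3]-sigmatropic rearrangement of an allylic sulfoxide or selenoxide (the Mislow-Evans type), stand together on a card (a summary in numbers, counted over reactions of one class) of this reaction's class; all of them start from allyl methyl selenoxide, or an allyl methyl selenoxide with a group on the middle carbon or an (E) group on the far end carbon of the allyl part. The setting: electronic energy, ωB97M-V/def2-TZVP//B3LYP-D3(BJ)/def2-SVP, the gas phase; a barrier is measured from the minimum at the reactant end of the path. The card's median barrier is 16.5 kcal/mol, and eight of ten of its barriers lie between 14.9 kcal/mol and 19.0 kcal/mol. Tried on its own members, each left out in turn, the median of the others misses the calculated barrier by 1.3 kcal/mol on the mean; 82% of these estimates lie within two kcal/mol. The other members' median gives this reaction 16.6 kcal/mol. This reaction's own calculation finds a barrier of 15.6 kcal/mol. The range of eight in ten of the card's barriers has this one inside it. The estimate missed by 1.0 kcal/mol, too high; that is smaller than the card's mean error of 1.3 kcal/mol. At the saddle point, the card has C9-O7 between 2.06 Å and 2.15 Å in eight of ten reactions and estimates 2.12 Å; calculated: 2.12 Å; the card has C1-Se6 between 2.42 Å and 2.60 Å in eight of ten reactions and estimates 2.51 Å; calculated: 2.49 Å.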